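`C[N:9](C)[CH2:8][N:6]=[C:1]=O`

N9-C1 forms and C8-N9 breaks: those are the two bonds you have to find in `C[N:9](C)[CH2:8][N:6]=[C:1]=O>>C[N:9](C)[C:1](=O)[N:6]=[CH2:8]`. The bonds that change in this step: a carbon-nitrogen bond forms, a carbon-nitrogen bond breaks, a carbon-nitrogen single bond becomes a double bond and a carbon-nitrogen double bond becomes a single bond; the members of its class, steps that start from one molecule, drawn from a public data set and recomputed here, share this pattern. In the steps of one class the same bonds change and the same ones share an atom; the members have at most 10 non-hydrogen atoms.

What are you looking at on the left? One molecule, an isocyanate with an amine nitrogen on its chain. C1 bears no hydrogen: it has a double bond to oxygen and a double bond to N6. N6 bears no hydrogen either, and its other bond goes to C8. C8 is a methylene carbon with two hydrogens, bonded to N6 on one side and to N9 on the other. N9 is a tertiary amine nitrogen with two methyl groups on it. Where do the reacting atoms lie? Along the chain N9, C8, N6, C1, with N9 and C1 at its two ends, and at the saddle point these four atoms form a ring. N6-C1 drops to a single bond, and C8-N6 rises to a double bond. What is new in the product? C1 now bears N9 beside its oxygen, which makes a dimethylamide group, and C8 stands as a methylene end, doubly bonded to N6.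

Counted from the minimum at the reactant end of the path: electronic energies, gas phase, geometries from B3LYP-D3(BJ)/def2-SVP throughout. This step's barrier reads 47.2 kcal/mol at B3LYP-D3(BJ)/def2-SVP and 46.6 kcal/mol at ωB97M-V/def2-TZVP, a move by -0.6 kcal/mol. That move has a median of -1.3 kcal/mol in its class (116 steps computed alike) and runs from -3.4 kcal/mol to +0.4 kcal/mol in eight of ten: this step lies inside that span. A median move of -1.3 kcal/mol is less than the scatter around it: the allowance counts for more than the median; for a next step of this class computed alike, add the class's median to its barrier at B3LYP-D3(BJ)/def2-SVP and allow 2.1 kcal/mol either way for the barrier at ωB97M-V/def2-TZVP: it held in eight of ten or more of these steps. Left as it stands, this step's 47.2 kcal/mol at B3LYP-D3(BJ)/def2-SVP lies 0.6 kcal/mol from its barrier at ωB97M-V/def2-TZVP; adding the median gives 45.9 kcal/mol and leaves 0.7 kcal/mol: within the allowance; on this step the median added makes the miss larger, not smaller. The 116 steps counted include this step.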